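The question is what changes between the named atoms in the step `CO[CH:5]1C[N:9](C)C1>>CO[C-:5]1C[NH+:9](C)C1`, and how high the barrier of that change is.

N9-H5 has to be made and C5-H5 has to be broken. The steps of one class all share one pattern of changing bonds between the same elements; in this step a hydrogen-nitrogen bond forms and a carbon-hydrogen bond breaks; the members are steps that start from one molecule, taken from two public data sets and computed anew. Of a structure only the changing bonds, and which of them have an atom in common, decide on membership; 9 non-hydrogen atoms is the largest member's size.

The reactant is a neutral azetidine: a four-membered ring of three carbons and one nitrogen, with C5 and N9 opposite each other and a methylene group on either side between them. C5 carries a methoxy group and H5, and its two remaining bonds run to those methylene carbons. N9 is a tertiary amine nitrogen: it carries a methyl group besides its two ring bonds, which leaves it with a lone pair and no formal charge. C5 and N9 share no bond: H5 starts on one ring atom and ends on the atom across the ring. In the product the new bond N9-H5 stands on N9, which now bears a formal plus charge. C5, with C5-H5 lost, bears three bonds, a lone pair and a formal minus charge. The two formal charges cancel, and the product is a neutral molecule overall.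

In this class one molecule passes through the saddle point; level, geometries and harmonic frequencies: B3LYP-D3(BJ)/def2-SVP; an ideal gas, 298.15 K, 1 atm; barriers count from the minimum at the reactant end of the path. A Gibbs free energy of activation adds to the electronic barrier the changes in zero-point energy, thermal enthalpy and, times minus the temperature, entropy. In free energy the barrier of this step reads 75.3 kcal/mol, in electronic energy 79.0 kcal/mol: they differ by the correction, -3.7 kcal/mol. One molecule keeps its translation and nearly all its rotation: the entropy term alone comes to -0.3 kcal/mol. The class is counted over 197 steps: their median correction is -3.7 kcal/mol, and four in five of them fall between -4.4 kcal/mol and -3.0 kcal/mol; the step told here lies inside that range. To estimate a further step of this class, take 3.7 kcal/mol off its electronic barrier and expect to be within 0.7 kcal/mol, as for at least four in five counted steps. Applied here the rule yields 75.3 kcal/mol, the calculation 75.3 kcal/mol; that leaves 0.0 kcal/mol, which is inside the margin.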